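What can be read off the drawing before any number is asked for? In the reactant `Oc1ccc([C:9]([O:6][CH2:4][CH:2]=[CH2:3])=[CH2:8])cc1`, C9 carries three things: a benzene ring with a hydroxy group at the position opposite C9, a terminal methylene C8 joined by a double bond, and the ether oxygen O6. On the other side of O6 stands an allyl chain, C4 then C2 then C3, which bears hydrogens alone. In the product `Oc1ccc([C:9](=[O:6])[CH2:8][CH2:3][CH:2]=[CH2:4])cc1`, C9 is a ketone carbon and the chain hangs on C8. The list of changes can be read from that. C8-C3 forms. O6-C4 breaks. C9-O6 rises to a double bond and C4-C2 rises to a double bond. C8-C9 drops to a single bond and C2-C3 drops to a single bond. The reacting atoms form a ring of six atoms at the transition state, and its shape is a boat.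

What would somebody say who has the structures and nothing else? The forecaster reasoned that six atoms exchanging bonds around a ring should do so in one stage through one transition state. It reasoned that the boat should cost extra compared with the other way of arranging the ring, and that the hydroxyphenyl group on C9 should take up the developing charges and trim the barrier somewhat. The forecaster thought that the oxygen-carbon cleavage would run ahead of the carbon-carbon closure, since the aryl group and the oxygen should steady a partly separated pair of fragments. The forecaster judged that the transition state should lie midway, because a strongly energy-releasing step and a boat that engages both bonds at once would pull in opposite directions.

Before any value can be weighed, what does it refer to? For the energies, what follows is electronic energy at B3LYP-D3(BJ)/def2-SVP in the gas phase wherever nothing else is named, with each barrier counted from the minimum at the reactant end of the path. For the bonds, the bond orders are of Wiberg's kind, in the IAO basis and the charges are IAO charges.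

Where do the two ends of the ring stand on the way up, and what has it cost? The calculation finds that at 26% of the stretch of the path in which the bonds change the electronic energy at B3LYP-D3(BJ)/def2-SVP in the gas phase is 24.3 kcal/mol above the minimum at the reactant end of the path, with C8-C3 at 2.53 Å (bond order 0.14), O6-C4 at 1.75 Å (0.65).

How high is the top? The path's own summit is a barrier of 27.3 kcal/mol in electronic energy above the minimum at the reactant end of the path at B3LYP-D3(BJ)/def2-SVP in the gas phase. A single-point energy on the same geometry gives a barrier of 32.7 kcal/mol in electronic energy above the minimum at the reactant end of the path at ωB97M-V/def2-TZVP//B3LYP-D3(BJ)/def2-SVP in the gas phase. On the height, the blind forecast of 32.0 kcal/mol for the barrier in electronic energy above the minimum at the reactant end of the path at B3LYP-D3(BJ)/def2-SVP in the gas phase was 4.7 kcal/mol too high.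

Where on the stretch does that summit lie? The transition state comes at 41% of the stretch of the path in which the bonds change. The blind forecast that the transition state would be central holds: judged by how far the bond changes have come, the transition state is central.

What can be said about each of the two bonds taken alone? For the closing bond, C8-C3 is half changed at 55% of the stretch of the path in which the bonds change. For the ether bond, O6-C4 is half changed at 38% of that stretch. As to the sequence, the blind forecast that O6-C4 would change before C8-C3 along the path has the numbers leaning its way: they put O6-C4 ahead, though not by enough on every measure for a firm call.

What remains to be looked at is the product end, where the chain should be checked at C8 and at O6. There, at 96% of the stretch of the path in which the bonds change the electronic energy at B3LYP-D3(BJ)/def2-SVP in the gas phase is 3.0 kcal/mol below the minimum at the reactant end of the path, with C8-C3 at 1.69 Å (bond order 0.91), O6-C4 at 2.40 Å (0.04).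

Does anything interrupt the passage between those ends? Regarding the profile's form, the blind forecast that the path would run in one stage holds: along the path the bonds change in one stage.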